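On seeing the two structures, the forecaster pictured a concerted ene-type addition. One molecule would give up a hydrogen and the other would take it up.

Which atoms are involved? Partner A is `C[NH:7][N:2]=[C:6]=N`, which bears H7, N2, C6 and N7, and partner B is `[CH2:8]=[CH:3]C`, which bears C3 and C8. In the reaction as drawn, C8-H7 and C3-C6 form and N7-H7 breaks; N2-N7 rises to a double bond, while C6-N2 and C3-C8 drop to single bonds. At the transition state the reacting atoms H7, N7, N2, C6, C3 and C8 form a ring of six atoms.

How high should the barrier be? The forecaster reasoned that the step would be demanding, because an unactivated alkene would have to accept the hydrogen and N7-H7 would have to break in the same event. It thought that the central carbon C6 of the carbodiimide would be electrophilic and would help the new carbon-carbon bond along. The forecaster inferred its figure for the barrier from these points.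

How far along should the transition state lie? The forecaster reasoned that C3-C6 would be long and only partly formed. It expected the hydrogen transfer to be partway done at the same point. The forecaster judged a length for each of these two bonds from that picture. The forecaster concluded that the transition state would be central.

How high is the barrier in the calculation? Throughout, barriers are counted from the separated molecules; unless something else is named they are given in electronic energy, in the gas phase, at ωB97M-V/def2-TZVP//B3LYP-D3(BJ)/def2-SVP. A first figure is a 21.2 kcal/mol barrier in electronic energy above the separated molecules at B3LYP-D3(BJ)/def2-SVP in the gas phase. The reference figure is a 29.5 kcal/mol barrier in electronic energy above the separated molecules at ωB97M-V/def2-TZVP//B3LYP-D3(BJ)/def2-SVP in the gas phase. The blind forecast of 31.0 kcal/mol for the barrier in electronic energy above the separated molecules at ωB97M-V/def2-TZVP//B3LYP-D3(BJ)/def2-SVP in the gas phase came out 1.5 kcal/mol too high, which counts as a hit.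

What does each partner pay on the way up? The electronic distortion energy of partner B at B3LYP-D3(BJ)/def2-SVP in the gas phase, 14.8 kcal/mol, is smaller than that of partner A, 27.5 kcal/mol. The partners then meet with an electronic interaction energy of -21.0 kcal/mol between the two distorted partners at the transition state at B3LYP-D3(BJ)/def2-SVP in the gas phase. Which pair of frontier orbitals lies closer? The gap from the HOMO of partner B to the LUMO of partner A at B3LYP-D3(BJ)/def2-SVP, 7.1 eV, is larger than the gap from the HOMO of partner A to the LUMO of partner B at B3LYP-D3(BJ)/def2-SVP, 6.3 eV.

Where does the carbon-carbon bond stand? For comparison, the path closes with a C3-C6 distance of 1.52 Å at the product end of the path. The saddle point has a C3-C6 distance of 1.85 Å at the transition state. The forecast of 2.20 Å for C3-C6 came out 0.35 Å too long.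

And the hydrogen? Its new bond closes with a C8-H7 distance of 1.10 Å at the product end of the path. The optimised saddle point has a C8-H7 distance of 1.76 Å at the transition state. The forecast of 1.45 Å for C8-H7 came out 0.31 Å too short. The bond that H7 leaves runs from an N7-H7 distance of 1.02 Å at the reactant end of the path to an N7-H7 distance of 1.07 Å at the transition state.

Bond orders are Wiberg bond orders in the IAO basis and charges are IAO charges, at B3LYP-D3(BJ)/def2-SVP. With that settled, how far has each bond come? C3-C6 has made 55% of its change in bond order at the transition state. C8-H7 has made 14% of its change in bond order, and N7-H7 has made 15% of its change in bond order. The bond order of C8-H7 at the transition state, 0.15, is smaller than that of C3-C6, 0.54. The path has a single stage. The three forming and breaking bonds have made 28% of their change in bond order on average at the transition state. The blind forecast that the transition state would be central does not hold: this is an early transition state.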